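Bonds to keep track of in `COC(=O)C[N+:3](=[CH2:1])[O-:8].C/[CH:7]=[CH:2]/C=O>>COC(=O)C[N:3]1[CH2:1][C@H:7](C)[C@@H:2](C=O)[O:8]1`: C1-C7, O8-C2, C1-N3, C7-C2 and N3-O8.

As drawn, from left to right, this step is a 1,3-dipolar cycloaddition of a nitrone to an alkene.

Two bonds form: C1-C7 and O8-C2. Nothing on the list breaks outright. C1-N3 drops to a single bond, and C7-C2 drops to a single bond. N3-O8 is drawn as a single bond on both sides of the arrow, so the drawing alone gives it no change.

Now the partners. In the nitrone, N3 is the centre and carries the formal positive charge. It has three neighbours: the methylene end C1, joined by the double bond; O8, which carries the formal negative charge; and a second methylene carbon that leads on to the methyl ester group. The alkene partner is a chain of four carbons with its double bond drawn trans. C7 bears a methyl group and one hydrogen, and C2 bears the aldehyde group and one hydrogen. So the nitrone's carbon end C1 goes to the methyl-bearing C7, and its oxygen end O8 goes to the aldehyde-bearing C2. The ester and aldehyde groups stand unchanged on both sides of the arrow.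

New in the product is a saturated five-membered ring running N3, C1, C7, C2, O8, with the formal charges gone and two stereocentres, C7 and C2, as drawn. At the saddle point the reacting atoms form a ring of five atoms, and the shape there is endo, with the aldehyde's carbonyl group s-cis to the reacting C7-C2 double bond.

Counted from the complex of the two partners: electronic energies, gas phase, geometries from B3LYP-D3(BJ)/def2-SVP throughout. The barriers here count from the complex to which the two molecules first bind: at B3LYP-D3(BJ)/def2-SVP it lies 11.5 kcal/mol below them, and from them the barrier would read -1.7 kcal/mol, a negative number. The depth of the complex is no sharp number here: in a double-zeta basis close partners borrow each other's basis functions, and that lowers both the complex and the transition state by a few kcal/mol against the separated molecules. 9.8 kcal/mol at B3LYP-D3(BJ)/def2-SVP, 13.9 kcal/mol at ωB97M-V/def2-TZVP: this step's barrier moves by +4.1 kcal/mol between the two. That move has a median of +2.8 kcal/mol in its class (386 steps computed alike) and runs from +1.4 kcal/mol to +4.1 kcal/mol in eight of ten: this step lies at the upper edge of that span. In eight of ten or more of these steps the class's median, added to the barrier at B3LYP-D3(BJ)/def2-SVP, gave the barrier at ωB97M-V/def2-TZVP to within 1.4 kcal/mol: on a next step of the class computed alike allow for that much. For this step the sum is 12.6 kcal/mol and the barrier at ωB97M-V/def2-TZVP 13.9 kcal/mol: 1.3 kcal/mol apart, within the allowance; with nothing added the two barriers lie 4.1 kcal/mol apart; this step is one of the 386 steps counted.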